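Start with the groups at the reacting atoms, and read them off the step as drawn: `C/[N:1]=[C:5](\c1ccc([N+](=O)[O-])cc1)[O:7][C:9](C)=O>>C[N:1]([C:5](c1ccc([N+](=O)[O-])cc1)=[O:7])[C:9](C)=O`. As drawn, from left to right, this step is a Mumm rearrangement.

What do you see on the left? The molecule is `C/[N:1]=[C:5](/[O:7][C:9](C)=O)c1ccc([N+](=O)[O-])cc1`. Its nitrogen, N1, carries a methyl group. Its carbon C5 carries a para-nitrophenyl ring, with the nitro group opposite the point where the ring joins C5. O7 links C5 to C9, and C9 is the carbonyl carbon of an acetyl group. So the acetyl group sits on oxygen here.

What do you see on the right? The molecule is `CC(=O)N(C)C(=O)c1ccc([N+](=O)[O-])cc1`, an imide, with the acetyl group on nitrogen. Both sides contain the same atoms, so the two structures are isomers.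

Which bond is new on the product side? N1-C9 forms, and it gives the nitrogen a second carbonyl carbon as a neighbour. Which bond is gone? O7-C9 breaks, and O7 is left bonded to C5 alone. Now look at C5 itself. C5-N1 drops to a single bond, and C5-O7 rises to a double bond, so C5 becomes a carbonyl carbon as well.

How far apart are the two atoms that C9 deals with? N1 and O7 are both attached to C5, so the atom that C9 leaves and the atom that C9 joins are neighbours of the same carbon. In the reactant, N1, C5, O7 and C9 make a chain of four atoms, and the new bond joins its two ends.

The geometries, the harmonic frequencies and the energies all come from one level, B3LYP-D3(BJ)/def2-SVP in the gas phase; the two reaction energies told here are taken between the reactant and the product, each at its lowest located minimum, as the product side's energy less the reactant side's; throughout this class one molecule becomes another. This step has an electronic reaction energy of -18.0 kcal/mol; with zero-point energy it stands at -16.9 kcal/mol: a correction of +1.1 kcal/mol. Zero-point energy is what vibrations hold even at absolute zero; the number of molecules stays the same, so no free motion is traded for vibration: the correction comes from vibrations that have grown stiffer or softer. Across all classes, over 14,077 computed steps in which one molecule becomes another (none larger than 26 non-hydrogen atoms), the corrections centre on a median of 0.0 kcal/mol, with four in five between -0.9 kcal/mol and +1.8 kcal/mol; where no class is known, nothing is added to the electronic reaction energy; keep a margin of 1.8 kcal/mol. Within the class, over 147 counted steps, the correction has its median at +0.9 kcal/mol; +0.4 kcal/mol to +1.1 kcal/mol holds four of five; this step's own correction lies at the upper end of that range. Knowing the class sharpens the estimate: add 0.9 kcal/mol to the electronic reaction energy of a further step to reach the one with zero-point energy, margin 0.5 kcal/mol (how far that range reaches from its median); such a margin covers the correction alone and says nothing of how accurate either reaction energy is. This step by the coarser rule: -18.0 kcal/mol unchanged, against -16.9 kcal/mol from the calculation, a gap of 1.1 kcal/mol, inside that rule's margin of 1.8 kcal/mol. By the class's rule the estimate is -18.0 kcal/mol plus 0.9 kcal/mol, or -17.1 kcal/mol: a gap of 0.2 kcal/mol to the computed -16.9 kcal/mol, inside that rule's margin of 0.5 kcal/mol; the nearer estimate is the class's.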